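`C[C:1](=[O:3])[N:4](C=O)[CH3:5]`

Four atoms make up the ring in which the bonds change at the saddle point of this step: C1, O3, C5 and N4. In the starting imide `C[C:1](=[O:3])[N:4](C=O)[CH3:5]`, N4 carries the methyl carbon C5, the acetyl carbon C1 and a formyl group, and C1 is doubly bonded to O3. In the product `C/[C:1]([O:3][CH3:5])=[N:4]\C=O` the methyl group stands on oxygen. Reading one drawing against the other gives the list of changes. C5-N4 breaks. C5-O3 forms. C1-O3 drops to a single bond, and N4-C1 rises to a double bond. The formyl group on N4 and the methyl group on C1 are drawn the same on both sides. The methyl carbon thus passes from nitrogen to the neighbouring carbonyl oxygen across the acetyl carbon, within a single molecule.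

The saddle point and the minima on both sides of it were optimised at B3LYP-D3(BJ)/def2-SVP, and every other level discussed below enters as a single point on those geometries. Two questions are open for a case of this kind. How high is the barrier of such a methyl shift? And how does that number differ among the levels applied to this one saddle point? A word on conventions comes before any energy: what follows is electronic energy at B3LYP-D3(BJ)/def2-SVP in the gas phase wherever nothing else is named, with each barrier counted from the minimum at the reactant end of the path.

For the climb from the imide to the four-membered ring of reacting atoms, the optimisation's own level yields a barrier of 73.3 kcal/mol in electronic energy above the minimum at the reactant end of the path at B3LYP-D3(BJ)/def2-SVP in the gas phase. The same treatment with the dispersion correction left out returns a barrier of 73.1 kcal/mol in electronic energy above the minimum at the reactant end of the path at B3LYP/def2-SVP//B3LYP-D3(BJ)/def2-SVP in the gas phase. The third level in the set gives a barrier of 74.7 kcal/mol in electronic energy above the minimum at the reactant end of the path at ωB97M-V/def2-TZVP//B3LYP-D3(BJ)/def2-SVP in the gas phase.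

The energy between the two ends of the path is a separate matter. Here the geometry's own level has a reaction energy of 21.6 kcal/mol in electronic energy between the minima at the two ends of the path at B3LYP-D3(BJ)/def2-SVP in the gas phase. Next to it stand a reaction energy of 20.8 kcal/mol in electronic energy between the minima at the two ends of the path at B3LYP/def2-SVP//B3LYP-D3(BJ)/def2-SVP in the gas phase and a reaction energy of 20.1 kcal/mol in electronic energy between the minima at the two ends of the path at ωB97M-V/def2-TZVP//B3LYP-D3(BJ)/def2-SVP in the gas phase.

What remains is the set of shifts in the barrier, taken in the same order of levels. As for the dispersion correction, at B3LYP-D3(BJ)/def2-SVP, in electronic energy, the D3(BJ) dispersion term moves the barrier, counted from the minimum at the reactant end of the path, by 0.2 kcal/mol, which counts as about the same. As for the third level, in electronic energy in the gas phase, the change from B3LYP-D3(BJ)/def2-SVP to ωB97M-V/def2-TZVP//B3LYP-D3(BJ)/def2-SVP raises the barrier, counted from the minimum at the reactant end of the path, by 1.4 kcal/mol.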